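As drawn in `FC(F)(F)[C:3]#[CH:6].C[S:9][OH:5]>>C[S@@:9](/[CH:6]=[CH:3]/C(F)(F)F)=[O:5]`, the trifluoromethyl group sits on C3 of a small terminal alkyne, and C6, the other carbon of the triple bond, carries one hydrogen. The second molecule is a sulfenic acid: a methyl group sits on S9, and S9 is bonded to O5, which carries H5. The two reacting carbons of the alkyne meet the sulfur and the hydrogen of this acid. The O5-H5 bond breaks, H5 passes to C3 in the new C3-H5 bond, and S9 joins C6 in the new C6-S9 bond. In the product, a sulfoxide, C3-C6 is a double bond, drawn with the sulfur and the trifluoromethyl group on opposite sides of it, C3 has gained H5, C6 has gained the sulfur, and O5 is doubly bonded to S9.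
This reaction's class has a card (a summary in numbers, counted over reactions of one class), which rests on 30 reactions of our own computing; each is, as drawn, a syn addition of a sulfenic acid to an alkyne over five centres, giving the vinyl sulfoxide; all of them pair a terminal alkyne with methanesulfenic acid or another sulfenic acid; the card takes, of each reaction, the path that forms the new stereogenic double bond in the (E) form; their size: 6 to 12 non-hydrogen atoms in all. Energies are electronic energies at ωB97M-V/def2-TZVP//B3LYP-D3(BJ)/def2-SVP in the gas phase; a barrier counts from the separated molecules. The card's barriers: median 14.8 kcal/mol; eight in ten from 10.9 kcal/mol to 16.9 kcal/mol. For a member left out, the estimate by the others' median lies 1.7 kcal/mol from its calculated barrier on the mean; it comes within two kcal/mol for 60% of the members. For this reaction the estimate, the median of the other members, is 14.9 kcal/mol. This reaction's calculated barrier is 8.7 kcal/mol. Against the card's middle eight tenths this barrier lies under the span's lower end. The estimate is 6.2 kcal/mol too high; this miss is larger than the card's mean error, 1.7 kcal/mol. At the saddle point, C3-H5 measures 1.43 Å to 1.56 Å in eight of ten of the card's reactions, 1.46 Å by the card's estimate and 1.61 Å in the calculation; C6-S9 measures 2.31 Å to 2.37 Å in eight of ten of the card's reactions, 2.33 Å by the card's estimate and 2.35 Å in the calculation; O5-H5 measures 1.10 Å to 1.17 Å in eight of ten of the card's reactions, 1.16 Å by the card's estimate and 1.07 Å in the calculation.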